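`CCOC(=O)[C:4]#[N+:7][S-:5].C[C:3](C)=[CH:9]OC(F)(F)F`

Let us begin with what is drawn on the board. C4 carries the ester group and is triple-bonded to N7, and N7 carries the terminal S5 with its formal negative charge. On the other molecule, C3 carries two methyl groups, while C9 carries one hydrogen and the trifluoromethoxy group. We write the whole step out: `CCOC(=O)[C:4]#[N+:7][S-:5].C[C:3](C)=[CH:9]OC(F)(F)F>>CCOC(=O)[C:4]1=[N:7][S:5][C@H:9](OC(F)(F)F)[C:3]1(C)C`. Two bonds form, C4-C3 and S5-C9. The product is a five-membered ring. As drawn, from left to right, this step is a 1,3-dipolar cycloaddition of a nitrile sulfide to an alkene.

Now we think about the climb from the structures alone. The forecaster reasoned that the ester group would lower the empty orbital of the dipole. It thought that the ether oxygen would raise the filled orbital of the alkene. The trifluoromethoxy group was thought to temper that effect. It expected the two methyl groups on C3 to work against the approach. The forecaster reasoned that the dipole should need little distortion. The forecaster judged that the electronic match and the methyl groups would balance in the barrier.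

The forecaster also expected a negative reaction energy. It reasoned that a weak nitrogen-sulfur fragment and a carbon-carbon pi bond would give way to two new sigma bonds, but it was mistaken about the fragment: the nitrogen-sulfur bond stays, and a carbon-nitrogen pi bond gives way instead. It expected the quaternary carbon and the lost enol ether conjugation to trim that gain.

So how high is the saddle point? We fix our convention first. The level is ωB97M-V/def2-TZVP//B3LYP-D3(BJ)/def2-SVP in the gas phase and the energies are given in electronic energy, unless something else is named; a barrier is counted from the separated molecules. On that footing the calculation gives an 11.6 kcal/mol barrier in electronic energy above the separated molecules at ωB97M-V/def2-TZVP//B3LYP-D3(BJ)/def2-SVP in the gas phase. As to the height of the saddle point, the blind forecast of 13.0 kcal/mol for the barrier in electronic energy above the separated molecules at ωB97M-V/def2-TZVP//B3LYP-D3(BJ)/def2-SVP in the gas phase lies 1.4 kcal/mol over the calculated value and counts as a hit.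

Now we walk through the kinds of energy for this same saddle point. Zero-point energy brings us to a 12.3 kcal/mol barrier in electronic energy with zero-point energy above the separated molecules at ωB97M-V/def2-TZVP//B3LYP-D3(BJ)/def2-SVP in the gas phase. Enthalpy comes next, with a 12.0 kcal/mol barrier in enthalpy above the separated molecules at ωB97M-V/def2-TZVP//B3LYP-D3(BJ)/def2-SVP in the gas phase. Free energy then gives us a 25.5 kcal/mol barrier in free energy (harmonic, 1 atm) above the separated molecules at ωB97M-V/def2-TZVP//B3LYP-D3(BJ)/def2-SVP in the gas phase. Going from electronic energy to free energy (harmonic, 1 atm) at B3LYP-D3(BJ)/def2-SVP in the gas phase raises the barrier, counted from the separated molecules, by 13.8 kcal/mol. Treating the low modes separately, we write down a 26.6 kcal/mol barrier in free energy (low modes after Grimme, 1 atm) above the separated molecules at ωB97M-V/def2-TZVP//B3LYP-D3(BJ)/def2-SVP in the gas phase.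

The standard state that suits a dissolved molecule is a fixed concentration of each species, in place of a fixed pressure. With that change of standard state we have a 23.6 kcal/mol barrier in free energy (harmonic, 1 M) above the separated molecules at ωB97M-V/def2-TZVP//B3LYP-D3(BJ)/def2-SVP in the gas phase. The low-mode treatment gives a 24.7 kcal/mol barrier in free energy (low modes after Grimme, 1 M) above the separated molecules at ωB97M-V/def2-TZVP//B3LYP-D3(BJ)/def2-SVP in the gas phase.

Last, we ask where the step leads. The path closes with a reaction energy in electronic energy between the minima at the two ends of the path at ωB97M-V/def2-TZVP//B3LYP-D3(BJ)/def2-SVP in the gas phase that comes to -47.7 kcal/mol. We also note a reaction energy in electronic energy between the minima at the two ends of the path at B3LYP-D3(BJ)/def2-SVP in the gas phase that comes to -34.2 kcal/mol. The step carries a reaction energy in electronic energy between the separate, relaxed molecules of the two sides at ωB97M-V/def2-TZVP//B3LYP-D3(BJ)/def2-SVP in the gas phase that comes to -56.1 kcal/mol. The blind forecast of -48.0 kcal/mol for the reaction energy in electronic energy between the separate, relaxed molecules of the two sides at ωB97M-V/def2-TZVP//B3LYP-D3(BJ)/def2-SVP in the gas phase lies 8.1 kcal/mol over the calculated value.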